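`C[N+:4](=[CH2:7])[CH2-:9].c1ccc([C:2]#[CH:1])nc1`

A methyl group sits on N4, which stands between the two methylene carbons C7 and C9, and on the alkyne a pyridine ring sits on C2, joined through the ring carbon next to the ring nitrogen, while C1 carries a hydrogen: `C[N+:4](=[CH2:7])[CH2-:9].c1ccc([C:2]#[CH:1])nc1>>C[N:4]1[CH2:7][CH:1]=[C:2](c2ccccn2)[CH2:9]1`. As drawn, from left to right, this step is a 1,3-dipolar cycloaddition of an azomethine ylide to an alkyne. The ylide `[CH2:7]=[N+:4]([CH2-:9])C` has a formal positive charge on N4, a double bond from N4 to C7 and a formal negative charge on C9. The alkyne `[CH:1]#[C:2]c1ccccn1` is terminal, with its triple bond between C1 and C2. The product `C[N:4]1[CH2:7][CH:1]=[C:2](c2ccccn2)[CH2:9]1` is neutral and holds a five-membered ring of N4, C7, C1, C2 and C9, with the pyridine ring as a substituent on it. Two carbon-carbon bonds are new on the product side: C7-C1 forms between a methylene end of the ylide and the alkyne carbon that bears the hydrogen, and C9-C2 forms between the other methylene end and the alkyne carbon that bears the pyridine ring. C7-N4 drops to a single bond, and C1-C2, triple in the alkyne, is double in the product. No bond between labelled atoms is gone on the product side. Only the level of the energy changes: the geometries are those of B3LYP-D3(BJ)/def2-SVP; by reaction energy is meant the difference between the separate, relaxed molecules of the two sides; all energies are electronic energies in the gas phase. From B3LYP-D3(BJ)/def2-SVP to ωB97M-V/def2-TZVP this step's reaction energy goes from -89.9 kcal/mol to -90.7 kcal/mol, a shift of -0.8 kcal/mol. Over 482 counted steps of this class, the median shift is -3.8 kcal/mol and eight of ten fall between -5.5 kcal/mol and -1.4 kcal/mol; this step, one of those counted, lies over that span. For a further step of this class, take 3.8 kcal/mol off the value at B3LYP-D3(BJ)/def2-SVP, and the result estimates its reaction energy at ωB97M-V/def2-TZVP, usually to within 2.4 kcal/mol, as far as that span reaches from the median; the margin is on the shift between the two levels alone, not on how accurate either level is. This step by the rule: -89.9 kcal/mol less 3.8 kcal/mol comes to -93.7 kcal/mol; at ωB97M-V/def2-TZVP the calculation gives -90.7 kcal/mol; the difference, 3.0 kcal/mol, is outside the margin.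

How often such an estimate holds was counted on some computed cases of the class; for further cases it may hold less often.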